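`[CH:6]#[N+:7][S-:8].CS[CH:4]=[CH2:1]>>CS[C@H:4]1[CH:6]=[N:7][S:8][CH2:1]1`

`C1COC([C:6]#[N+:7][S-:8])O1.CS[CH:4]=[CH2:1]>>CS[C@@H:4]1[C:6](C2OCCO2)=[N:7][S:8][CH2:1]1`

Each of the two reactions drawn here, read from left to right, is a 1,3-dipolar cycloaddition of a nitrile sulfide to an alkene.

The single change between the two reactions stands on C6 of the nitrile sulfide, an atom that gains a bond: the hydrogen member has a hydrogen atom there, and the 1,3-dioxolan-2-yl member has a 1,3-dioxolan-2-yl group. That group is a saturated ring of five atoms, two of them oxygen, attached through the carbon that lies between the two oxygens. In each nitrile sulfide the chain runs C6, N7, S8, with C6-N7 drawn as a triple bond, a formal positive charge on N7 and a formal negative charge on S8. The alkene is methyl vinyl sulfide in both reactions: C4 bears the methylthio group and C1 is the methylene end. Two bonds form, C6-C4 and S8-C1, and no bond breaks. C4-C1 drops to a single bond, and C6-N7 is drawn as a double bond in the products. Each product is a ring of five atoms in which sulfur is bonded to nitrogen. The ring runs S8, N7, C6, C4, C1 and closes back to S8, with the methylthio group on C4.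

Electronic energy and the level B3LYP-D3(BJ)/def2-SVP hold for every barrier here; both media are asked on one set of geometries, optimised in the gas phase; at 1.0 kcal/mol or less a gap counts as too close to call; a barrier means, for both members, the height above the separated molecules. In the gas phase the barrier is 5.9 kcal/mol for the hydrogen member and 2.9 kcal/mol for the 1,3-dioxolan-2-yl member, a gap of 3.0 kcal/mol with the 1,3-dioxolan-2-yl member as the lower. In a conductor-like polarizable continuum model of acetonitrile one finds a barrier of 9.1 kcal/mol for the hydrogen member and of 6.1 kcal/mol for the 1,3-dioxolan-2-yl member: the two lie 3.0 kcal/mol apart, and the 1,3-dioxolan-2-yl member has the lower barrier. Set against the gas phase, the conductor-like model of acetonitrile moves the hydrogen member's barrier by +3.2 kcal/mol and the 1,3-dioxolan-2-yl member's by +3.2 kcal/mol: taken as the 1,3-dioxolan-2-yl member's barrier less the hydrogen member's, the gap is -3.0 kcal/mol before the change and after, no move to the tenth. For the 522 pairs counted in this class, which 364 reactions make up, a barrier's move has a median size of 2.9 kcal/mol, a gap's move one of 0.6 kcal/mol, and eight of ten gaps move by no more than 1.2 kcal/mol; 284 of the pairs have a gap that is called in the gas phase: in the conductor-like model of acetonitrile the order is kept in 235 of these, turned round in 1 and too close to call in 48; this pair is among those counted. If a further pair of this class is in question, what the gap is in the gas phase serves as the estimate in the conductor-like model of acetonitrile, and 1.2 kcal/mol is what eight of ten keep within; against a gap's 0.6 kcal/mol, a barrier's own median move is 2.9 kcal/mol: twice as much or more; the 1.2 kcal/mol comes from the spread of the gaps' moves and holds nothing of the error of the continuum model. Worked on this pair: a move of 0.0 kcal/mol, within the 1.2 kcal/mol that eight of ten keep; the pair's order holds: the 1,3-dioxolan-2-yl member has the lower barrier in the gas phase and in the conductor-like model of acetonitrile.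

How often such an estimate holds was counted on some computed cases of the class; for further cases it may hold less often.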